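The question: which bonds change between the labelled atoms of `C[C:2]#[N+:7][N-:4][C:9](c1cccc(C#N)c1)=[O:3]>>C[c:2]1[n:7][n:4][c:9](-c2cccc(C#N)c2)[o:3]1`, and how high is the barrier of this step? C2 carries a methyl group and is joined by a triple bond to N7, which bears the formal positive charge. Next to N7 stands N4, with the formal negative charge, and N4 is bonded to the acyl carbon C9. C9 holds a double bond to O3 and also carries a phenyl ring, and that ring bears a cyano group meta to C9.

As drawn, from left to right, this step is a ring closure of an N-acyl nitrile imine to a 1,3,4-oxadiazole.

Read along the chain, the reactant has five reacting atoms in the order C2, N7, N4, C9, O3, and its two end atoms, C2 and O3, are not bonded to each other. The methyl group, the phenyl ring and the cyano group lie outside this chain, and their bonds stay as drawn. C2-O3 forms and joins the two ends of the chain, so a ring closes. No bond breaks. C2-N7, a triple bond in the reactant, is a double bond in the Kekulé form of the product. N4-C9 rises to a double bond. C9-O3 drops to a single bond.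

The product holds a new five-membered ring of one oxygen, two nitrogens and two carbons. C2 now bears the methyl group, N7 and O3, C9 bears the phenyl ring, N4 and O3, and the formal charges on N7 and N4 are gone.

Geometries from B3LYP-D3(BJ)/def2-SVP; on them electronic energies in the gas phase, barriers from the reactant at its lowest located minimum. 8.1 kcal/mol at B3LYP/def2-SVP, 7.3 kcal/mol at B3LYP-D3(BJ)/def2-SVP: this step's barrier moves by -0.8 kcal/mol between the two. Of its class 97 steps are computed alike: for them that move has a median of -1.1 kcal/mol, and eight of ten lie between -1.2 kcal/mol and -0.8 kcal/mol: this step lies at the upper edge of that span. In eight of ten or more of these steps the class's median, added to the barrier at B3LYP/def2-SVP, gave the barrier at B3LYP-D3(BJ)/def2-SVP to within 0.3 kcal/mol: on a next step of the class computed alike allow for that much. This step's own sum, 7.0 kcal/mol, misses its barrier at B3LYP-D3(BJ)/def2-SVP by 0.3 kcal/mol: within the allowance; taken as it is, the barrier at B3LYP/def2-SVP misses that at B3LYP-D3(BJ)/def2-SVP by 0.8 kcal/mol; this step is one of the 97 steps counted.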